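Look at the two molecules as drawn before you think of any energy. The first is `N#C[C:9]#[N+:6][O-:5]`: its carbon C9 carries a cyano group and is triply bonded to N6, which bears the positive formal charge, while O5 at the end bears the negative one. The second is `CC/[CH:3]=[CH:4]/C=O`: C3 carries an ethyl group, C4 carries the aldehyde group, and the two are joined by a double bond. The product is `CC[C@@H:3]1[O:5][N:6]=[C:9](C#N)[C@H:4]1C=O`.

Which bonds must be made? Two of them: C9-C4 forms, and O5-C3 forms. In the drawn product C4-C3 drops to a single bond, and C9-N6 drops to a double bond. The cyano group is still on C9, the aldehyde group still on C4, the ethyl group still on C3. At the saddle point the reacting atoms form a ring of five atoms, and the aldehyde carbonyl group is s-cis to the reacting C4-C3 double bond.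

Where do the structures come from? The saddle point and the minima on both sides were optimised at B3LYP-D3(BJ)/def2-SVP; every other level is a single point on those geometries. You need a convention before any energy is quoted: the level is B3LYP-D3(BJ)/def2-SVP in the gas phase and the energies are given in electronic energy, unless something else is named; a barrier is counted from the separated molecules.

Now the questions that stay open. How high is the barrier at the level of the geometries? And what does each of the other levels do to it?

Take the shifts, one level at a time. Set against B3LYP-D3(BJ)/def2-SVP, M06-2X/def2-TZVP//B3LYP-D3(BJ)/def2-SVP raises the barrier, counted from the separated molecules, by 7.2 kcal/mol, both in electronic energy in the gas phase. Turn to the next name on our list: set against B3LYP-D3(BJ)/def2-SVP, ωB97X-D/def2-SVP//B3LYP-D3(BJ)/def2-SVP raises the barrier, counted from the separated molecules, by 3.3 kcal/mol, both in electronic energy in the gas phase. Keep that name and change the basis set: set against B3LYP-D3(BJ)/def2-SVP, ωB97X-D/def2-TZVP//B3LYP-D3(BJ)/def2-SVP raises the barrier, counted from the separated molecules, by 6.2 kcal/mol, both in electronic energy in the gas phase.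

And the barriers themselves? At the geometry's own level the calculation finds a barrier of 10.5 kcal/mol in electronic energy above the separated molecules at B3LYP-D3(BJ)/def2-SVP in the gas phase. The single points then give a barrier of 17.7 kcal/mol in electronic energy above the separated molecules at M06-2X/def2-TZVP//B3LYP-D3(BJ)/def2-SVP in the gas phase. Next you have a barrier of 13.8 kcal/mol in electronic energy above the separated molecules at ωB97X-D/def2-SVP//B3LYP-D3(BJ)/def2-SVP in the gas phase. The remaining entry is a barrier of 16.7 kcal/mol in electronic energy above the separated molecules at ωB97X-D/def2-TZVP//B3LYP-D3(BJ)/def2-SVP in the gas phase.

What about the two sides of the step? Here the computed value is a reaction energy of -38.1 kcal/mol in electronic energy between the separate, relaxed molecules of the two sides at B3LYP-D3(BJ)/def2-SVP in the gas phase. In the same order of levels comes a reaction energy of -43.7 kcal/mol in electronic energy between the separate, relaxed molecules of the two sides at M06-2X/def2-TZVP//B3LYP-D3(BJ)/def2-SVP in the gas phase. After that stands a reaction energy of -46.6 kcal/mol in electronic energy between the separate, relaxed molecules of the two sides at ωB97X-D/def2-SVP//B3LYP-D3(BJ)/def2-SVP in the gas phase. You close the series with a reaction energy of -42.4 kcal/mol in electronic energy between the separate, relaxed molecules of the two sides at ωB97X-D/def2-TZVP//B3LYP-D3(BJ)/def2-SVP in the gas phase.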